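To make in `C=CC[N+:7](=[CH2:1])[O-:9].Br[C:6]#[CH:5]>>C=CC[N:7]1[CH2:1][CH:5]=[C:6](Br)[O:9]1`: C1-C5 and O9-C6, two new bonds, one carbon-carbon and one carbon-oxygen.

As drawn, from left to right, this step is a 1,3-dipolar cycloaddition of a nitrone to an alkyne.

Going through the partners one at a time. The nitrone `C=CC[N+:7](=[CH2:1])[O-:9]` has N7 in the middle of its three-atom unit, with a double bond to C1 and a single bond to O9, a formal plus charge on N7 and a formal minus charge on O9. C1 is a bare methylene end: two hydrogens and nothing else beside N7. O9 carries nothing beyond N7. The third substituent on N7 is an allyl group, a methylene joined to a vinyl end. That carbon-carbon double bond stands outside the bonds that change, and it comes through into the product as drawn. The alkyne `[CH:5]#[C:6]Br` is bromoethyne: C5 carries one hydrogen, C6 carries the bromine, and C5-C6 is the triple bond.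

Pairing the ends: C1 goes to C5, the hydrogen-bearing carbon, and O9 goes to C6, the bromine-bearing carbon.

Now the bookkeeping on the bonds. C1-N7 drops to a single bond. C5-C6 is drawn triple on the left and double on the right. C1-C5 and O9-C6 form in the same step. No bond breaks as drawn, and every atom of both partners ends up in the product.

The product `C=CC[N:7]1[CH2:1][CH:5]=[C:6](Br)[O:9]1` contains a five-membered ring, running N7, C1, C5, C6, O9 and back to N7. The formal charges are gone, and N7 is a neutral ring nitrogen still carrying the allyl group. C1 is now a ring methylene between N7 and C5. C5 keeps its hydrogen. C6 keeps its bromine and is now also bonded to O9. C5-C6 is the one double bond in the ring, and N7 and O9 are neighbours in it.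

At the saddle point the reacting atoms C1, C5, C6, O9 and N7 form a ring of five atoms.

Energies are electronic, at B3LYP-D3(BJ)/def2-SVP in the gas phase, counted from the complex of the two partners; how far a bond has come means the share made of its change in Wiberg bond order between the path's two ends. The barrier comes to 10.8 kcal/mol, the reaction energy to -51.2 kcal/mol. The saddle point in numbers: C1-C5 2.26 Å (bond order 0.30) and O9-C6 2.17 Å (bond order 0.27). 28%: so far, on the mean, the two forming bonds have come at the saddle point; over 223 steps of the class, computed alike, the median is 31%, and the middle eight tenths run from 28% to 33%: this step lies at the lower edge of that span, within a point of its end. Cut in two at their median reaction energy, -43.3 kcal/mol, these steps part so: the more downhill half has its saddle points at a median of 29%, the other half at 32%: in this class the bonds have come less far at the saddle points of the more downhill steps; this step is of the more downhill half. Three classes computed alike, in the order of their median reaction energies, each with that median and with the median of how far the bonds have come at its saddle points: this step's own class, 223 steps: -43.3 kcal/mol, 31%; 2,117 steps of the kind a Claisen-type [3,3]-sigmatropic rearrangement of an allyl vinyl or allyl aryl ether, sulfide or amine: -16.3 kcal/mol, 44%; 210 steps of the kind a Diels-Alder reaction of an azine with an alkene: -7.0 kcal/mol, 42%. Within 3 points of the median of this step's class: there lie eight of ten or more of its steps, and so much a next step of the class has to allow for; less far the more downhill that next step is. At the more reliable ωB97M-V/def2-TZVP the median reaction energy for the Diels-Alder reaction of an azine with an alkene would be about -13 kcal/mol in place of -7.0 kcal/mol.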